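`[Pd:4]<-1([Br:3])(<-[CH:6](=[CH2:2]1)C(OC)=O)([c:1]1ccc(-n2cc(nn2)CC2(COC2)O)c(c1C(F)(F)F)Cl)<-[P:5](c1ccccc1)(c1ccccc1)c1ccccc1`

Some things stay the same on both sides of this step: the aryl ring keeps its trifluoromethyl group, its chloro group and its triazole, the triazole keeps a methylene link to an oxetane ring carrying a hydroxyl group, and C6 keeps its methyl ester. Here is the step: `[Pd:4]<-1([Br:3])(<-[CH:6](=[CH2:2]1)C(OC)=O)([c:1]1ccc(-n2cc(nn2)CC2(COC2)O)c(c1C(F)(F)F)Cl)<-[P:5](c1ccccc1)(c1ccccc1)c1ccccc1>>[Pd:4]<-12(<-[cH]3[c:1]1([CH2:2][C@@H:6]2C(OC)=O)c(C(F)(F)F)c(c(-n1nnc(CC2(O)COC2)c1)c3)Cl)([Br:3])<-[P:5](c1ccccc1)(c1ccccc1)c1ccccc1`

What happens here is an insertion of an alkene into a bond between palladium and an aryl carbon. At the start Pd4 bears triphenylphosphine and bromide. The other places on the metal go to the aryl ring through C1 and to the acrylate alkene through C2 and C6. In the drawing C1-C2 forms while Pd4-C2 breaks, Pd4-C1 loosens and C6-C2 drops from a double to a single bond. The neural network potential OrbMol v2 gave coordinates and energies. On Pd4, C1 lies opposite Br3 at the start and C6 opposite P5 at the end, and no rearranged form was computed. This is one step of the cycle, from a complex treated as formed. The alkene starts near the plane of the other ligands, so no turn from an upright form is in the barrier.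

The forecaster had the drawing, the kind of step, the method and a note on the starting form, and no number. It read the ester as making the alkene a good acceptor, polarised so that terminal C2 took the aryl while palladium slid onto C6 and became a stabilised alkyl. The forecaster judged that a neutral bromide complex left the metal less electrophilic than a cationic one, which argued for a moderate barrier rather than a very low one. The trifluoromethyl and chloro groups seemed to crowd the start and push the aryl toward the alkene, while an electron-poor aryl migrated somewhat less readily, and the forecaster let those effects cancel. For the end it weighed a strong new carbon–carbon sigma bond against weak arene contact in a crowded setting, and called the step clearly downhill. At the transition state it pictured a somewhat early step, with the forming bond still a little long and the aryl only slightly stretched from the metal, still bridged to it.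

Now for the calculated path, point by point. OrbMol v2 was fitted to ωB97M-V/def2-TZVPD; a small network taught at this level on like steps corrected its electronic energies. Energies first, distances after. Gas-phase electronic energy is meant, counted from the starting minimum. The path needs a climb of 15.0 kcal/mol to the saddle point. The path started from one initial conformer. The guess for the barrier, 17.0 kcal/mol, lay 2.0 kcal/mol too high. Now the other end of the profile. Counted from the start, the final form is 1.0 kcal/mol lower. The profile also has an activation barrier of 16.0 kcal/mol for the way back. For the end minus the start the guess stood at -14.0 kcal/mol, 13.0 kcal/mol too low. One caution for the notebook: zero-point energy is left out of the electronic energies.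

On to the distances, starting with the bond being made. C1-C2 comes to 1.93 Å at the transition state, against 2.70 Å before the step and 1.53 Å after the step. On C1-C2 at the saddle the forecaster said 2.07 Å, which is 0.14 Å too long. Next comes the tie between the metal and the migrating ring. Pd4-C1 is 2.02 Å before the step and 2.13 Å at the saddle point. The guess of 2.09 Å for Pd4-C1 at the transition state proved 0.04 Å too short. Track C2 now. Before the step Pd4-C2 is 2.37 Å, at the transition state 2.37 Å, after the step 2.70 Å. Its partner in the alkene deserves a line too. Before the step C6-C2 is 1.35 Å, at the transition state 1.43 Å, after the step 1.52 Å. Carbon C6 ends up as the alkyl carbon on Pd4, still carrying the ester. Pd4-C6 is 2.11 Å in the transition structure and 2.07 Å after the step. The spectator ligands get their own line. Pd4-P5 is 2.29 Å before the step, 2.33 Å at the saddle and 2.41 Å after the step. Pd4-Br3 is 2.52 Å before the step, 2.46 Å at the transition state and 2.43 Å after the step. One last look at the end form. The ring that moved stays on Pd4 at the end, side-on through C1 and its neighbour.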